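`N#C[c:2]1[n:5][n:6](C2CC2)[c:4](=O)[o:8]1`

Notes to self on this ring. Five ring atoms in order: C2, N5, N6, C4, O8. C2 bears a cyano group, N6 bears a cyclopropyl group, and C4 sits between N6 and O8 with a carbonyl oxygen of its own. The step as drawn: `N#C[c:2]1[n:5][n:6](C2CC2)[c:4](=O)[o:8]1>>N#C[C:2]#[N+:5][N-:6]C1CC1.O=[C:4]=[O:8]`. As drawn, from left to right, this step is a loss of carbon dioxide from a 1,3,4-oxadiazol-2(3H)-one to a nitrile imine. Two ring bonds break, C2-O8 and N6-C4. C4 leaves with both its oxygens, and C2, N5 and N6 remain as an open chain that keeps the cyano and cyclopropyl groups at its two ends. In the product drawing C4-O8 is a double bond and C2-N5 is a triple bond. N5 has a formal plus charge and N6 a formal minus charge.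

Reading only these structures, a forecaster would weigh two things. The forecaster reasoned that carbon dioxide would recover a great deal of bond energy. It thought the lost cyclic conjugation and the charge-separated dipole would cost more. The forecaster judged that neither substituent would make that dipole a low-energy species. The products should therefore sit above the reactant in electronic energy. For the climb, the forecaster reasoned that both ring bonds would break roughly in concert. It thought the ring's stabilization would go before carbon dioxide reached its full stability. The forecaster argued that the cyano group should lower the barrier by stabilizing the developing dipole. The cyclopropyl group was thought to be roughly neutral.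

Now the count itself. The setting, unless another is named: electronic energy, ωB97M-V/def2-TZVP//B3LYP-D3(BJ)/def2-SVP, the gas phase, with a barrier measured from the reactant at its lowest located minimum. For this ring opening, the calculation gives a barrier of 64.7 kcal/mol above the reactant at its lowest located minimum, in electronic energy at ωB97M-V/def2-TZVP//B3LYP-D3(BJ)/def2-SVP in the gas phase. On the climb, the blind forecast of 42.0 kcal/mol for the barrier in electronic energy above the reactant at its lowest located minimum at ωB97M-V/def2-TZVP//B3LYP-D3(BJ)/def2-SVP in the gas phase proved 22.7 kcal/mol too low.

Where does the count start? A second starting point is open, and counting from it gives a barrier of 64.7 kcal/mol above the minimum at the reactant end of the path, in electronic energy at ωB97M-V/def2-TZVP//B3LYP-D3(BJ)/def2-SVP in the gas phase.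

Next, hold the geometries fixed and change the level. One set of structures, the saddle point and the minima on both sides as optimised at B3LYP-D3(BJ)/def2-SVP, gives a barrier in electronic energy above the reactant at its lowest located minimum in the gas phase of 55.1 kcal/mol at B3LYP-D3(BJ)/def2-SVP, 52.6 kcal/mol at B3LYP-D3(BJ)/def2-TZVP, 66.8 kcal/mol at M06-2X/6-31G(d), 61.4 kcal/mol at ωB97X-D/6-311+G(d,p) and 64.7 kcal/mol at ωB97M-V/def2-TZVP. Now take the geometry's own level as the reference. From B3LYP-D3(BJ)/def2-SVP to B3LYP-D3(BJ)/def2-TZVP//B3LYP-D3(BJ)/def2-SVP the barrier, counted from the reactant at its lowest located minimum, falls by 2.5 kcal/mol; both barriers are in electronic energy in the gas phase. In the next comparison, from B3LYP-D3(BJ)/def2-SVP to M06-2X/6-31G(d)//B3LYP-D3(BJ)/def2-SVP the barrier, counted from the reactant at its lowest located minimum, rises by 11.7 kcal/mol; both barriers are in electronic energy in the gas phase. For the last one, from B3LYP-D3(BJ)/def2-SVP to ωB97X-D/6-311+G(d,p)//B3LYP-D3(BJ)/def2-SVP the barrier, counted from the reactant at its lowest located minimum, rises by 6.3 kcal/mol; both barriers are in electronic energy in the gas phase.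

Last, where the step leads. The path ends at a reaction energy of 41.3 kcal/mol between the minima at the two ends of the path, in electronic energy at ωB97M-V/def2-TZVP//B3LYP-D3(BJ)/def2-SVP in the gas phase. The geometry's own level has a reaction energy of 33.7 kcal/mol between the minima at the two ends of the path, in electronic energy at B3LYP-D3(BJ)/def2-SVP in the gas phase. Full separation gives a reaction energy of 43.6 kcal/mol between the separate, relaxed molecules of the two sides, in electronic energy at ωB97M-V/def2-TZVP//B3LYP-D3(BJ)/def2-SVP in the gas phase. The blind forecast of 21.0 kcal/mol for the reaction energy in electronic energy between the separate, relaxed molecules of the two sides at ωB97M-V/def2-TZVP//B3LYP-D3(BJ)/def2-SVP in the gas phase proved 22.6 kcal/mol too low.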